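`CC(=O)OC[CH2:6][C:3](=O)[CH:5]=[N+:7]=[N-:4]>>CC(=O)OC[CH2:6][CH:5]=[C:3]=O.[N:7]#[N:4]`

`O=[C:3]([CH:5]=[N+:7]=[N-:4])[CH2:6]C1OCCO1>>[N:4]#[N:7].O=[C:3]=[CH:5][CH2:6]C1OCCO1`

As drawn, from left to right, either reaction is a Wolff rearrangement.

The single change between the two structures lies on C6: in the acetoxymethyl member this methylene carbon carries an acetoxymethyl group, and in the 1,3-dioxolan-2-yl member it carries a 1,3-dioxolan-2-yl group. The acetoxymethyl group is a methylene unit bonded to the oxygen of an acetate ester. The 1,3-dioxolan-2-yl group is a five-membered ring of three carbons and two oxygens, attached through the ring carbon that stands between the two oxygens. The rest of the reactant is common to both members, and each is a diazo ketone. C6 is bonded to the ketone carbon C3, and C3 is bonded to C5, which bears one hydrogen and the diazo unit. N7 is the nitrogen attached to C5, and N4 is the terminal nitrogen. In both reactions C6-C5 forms, while C6-C3 and C5-N7 break. C3-C5 rises to a double bond, and N7-N4 to a triple bond. The changed group stands directly on C6, an atom that gains one bond and loses another. The products are dinitrogen, made up of N7 and N4, and a ketene in which C5 bears hydrogen and C6 with its group.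

For either member a barrier is the height above the reactant at its lowest located minimum; the numbers compared are electronic energies in the gas phase; no lower barrier is named where the two lie within 1.0 kcal/mol; both levels use one set of geometries, optimised at B3LYP-D3(BJ)/def2-SVP.

The acetoxymethyl member's barrier stands at 44.8 kcal/mol and the 1,3-dioxolan-2-yl member's at 44.4 kcal/mol at B3LYP-D3(BJ)/def2-SVP; the gap, 0.4 kcal/mol, is too close to call.

At B3LYP-D3(BJ)/def2-TZVP, the acetoxymethyl member has a barrier of 39.1 kcal/mol and the 1,3-dioxolan-2-yl member one of 38.0 kcal/mol; between the two lies a gap of 1.1 kcal/mol, the 1,3-dioxolan-2-yl member being the lower.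

From B3LYP-D3(BJ)/def2-SVP to B3LYP-D3(BJ)/def2-TZVP the acetoxymethyl member's barrier moves by -5.7 kcal/mol and the 1,3-dioxolan-2-yl member's by -6.4 kcal/mol: the gap (the 1,3-dioxolan-2-yl member's barrier less the acetoxymethyl member's) goes from -0.4 kcal/mol to -1.1 kcal/mol and so moves by 0.7 kcal/mol.

With 135 pairs of 108 reactions of this class counted, the median size of a barrier's move is 5.9 kcal/mol, that of a gap's move 0.6 kcal/mol; 1.1 kcal/mol or less is the move of eight gaps in ten; 64 of the pairs have a gap that is called at B3LYP-D3(BJ)/def2-SVP: at B3LYP-D3(BJ)/def2-TZVP the order is kept in 52 of these, turned round in none and too close to call in 12; the count takes in this pair too.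

Turning to a further pair of the class, the gap at B3LYP-D3(BJ)/def2-TZVP is usually found within 1.1 kcal/mol of the gap at B3LYP-D3(BJ)/def2-SVP; the barriers themselves move at least twice as far: 5.9 kcal/mol in the median against 0.6 kcal/mol; how true either level is lies outside these numbers.

The gap of this pair moves by 0.7 kcal/mol, which lies within the 1.1 kcal/mol that covers eight cases of ten; too close to call at B3LYP-D3(BJ)/def2-SVP, the pair's order is called at B3LYP-D3(BJ)/def2-TZVP: the 1,3-dioxolan-2-yl member has the lower barrier.

How often such an estimate holds was counted on some computed cases of the class; for further cases it may hold less often.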